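`C[S@@:2](=[N:7]C(=O)c1ccoc1)[CH:6]1CCC[CH2:3]1`

H3-N7 has to be made, and H3-C3 and C6-S2 have to be broken, in the reaction drawn as `C[S@@:2](=[N:7]C(=O)c1ccoc1)[CH:6]1CCC[CH2:3]1>>C[S:2][NH:7]C(=O)c1ccoc1.C1C[CH:6]=[CH:3]C1`.

As drawn, from left to right, this step is a syn elimination of a sulfilimine over five centres, the nitrogen taking the beta hydrogen, giving an alkene and a sulfenamide.

The reactant is one molecule, `C[S@@:2](=[N:7]C(=O)c1ccoc1)[CH:6]1CCC[CH2:3]1`. Its sulfur, S2, is drawn as a stereocentre with three substituents: a methyl group, a cyclopentyl group and the nitrogen N7, to which it is doubly bonded. N7 carries an acyl group, a carbonyl whose carbon is joined to a furan ring at a ring carbon beta to the ring oxygen. N7 bears no hydrogen in the reactant. The cyclopentyl ring is saturated and holds five carbons. C6 is the ring carbon bonded to S2, and it bears one hydrogen. C3 is its neighbour in the ring, joined to it by a single bond; C3 is a methylene carbon, and H3 is one of its two hydrogens. Along the drawn connectivity, N7, S2, C6, C3 and H3 form an unbroken chain.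

Two molecules result. In the cyclopentene `[CH:3]1=[CH:6]CCC1`, C3-C6 rises to a double bond, and C3 and C6 now bear one hydrogen each. In the sulfenamide `C[S:2][NH:7]C(=O)c1ccoc1`, N7 now bears the former H3, the acyl group and S2, with the sulfur-nitrogen link drawn single, and S2 is two-coordinate, bearing the methyl group and N7.

Measured from the reactant at its lowest located minimum, the two barriers share one level, B3LYP-D3(BJ)/def2-SVP, which also gave geometries and harmonic frequencies; the gas counts as ideal, 1 atm, 298.15 K; in this class one molecule passes through the saddle point. Zero-point energy, thermal enthalpy and entropy all change on the way up; the first two changes, and minus the temperature times the third, make the electronic barrier a free energy of activation. For this step the calculation gives 21.7 kcal/mol in electronic energy and 17.2 kcal/mol in free energy: its correction is -4.5 kcal/mol. One molecule keeps its translation and nearly all its rotation: the entropy term alone comes to -0.2 kcal/mol. -3.6 kcal/mol is the median correction over 95 of the class's steps, and -4.2 kcal/mol to -3.1 kcal/mol holds four in five of them; the step told here lies under that range. The rule to carry over: electronic barrier less 3.6 kcal/mol gives the barrier in free energy, within 0.6 kcal/mol for at least four in five counted steps. 21.7 kcal/mol less 3.6 kcal/mol leaves 18.1 kcal/mol; computed: 17.2 kcal/mol; the gap, 0.9 kcal/mol, lies outside the margin. B3LYP-D3(BJ)/def2-SVP puts this step's electronic barrier too low: on the same geometries ωB97M-V/def2-TZVP gives 32.2 kcal/mol.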